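`[Pd:4]<-1(<-[CH:5](=[CH2:3]1)C(OC)=O)(<-[P:6](c1c(cccc1)-c1ccccc1)(C(C)(C)C)C(C)(C)C)([Br:2])[c:1]1ccccc1Cc1cc2nncn2nc1C`

On both sides of the step the methyl ester stays on C5, and the aryl ring around C1 stays tied through its methylene link to a methyl-bearing triazolopyridazine. Let us put the whole step on the board: `[Pd:4]<-1(<-[CH:5](=[CH2:3]1)C(OC)=O)(<-[P:6](c1c(cccc1)-c1ccccc1)(C(C)(C)C)C(C)(C)C)([Br:2])[c:1]1ccccc1Cc1cc2nncn2nc1C>>[Pd:4]<-1(<-[P:6](c2c(cccc2)-c2ccccc2)(C(C)(C)C)C(C)(C)C)([C@H:5](C(=O)OC)[CH2:3][c:1]12ccccc2Cc1c(C)nn2c(nnc2)c1)[Br:2]`

The step is the shift of an aryl carbon from palladium to a bound alkene. We start with what sits on the metal. The ligands of Pd4 at the start include a biphenylyl di-tert-butylphosphine and bromide. Alongside them we find C1 of the aryl ring and the alkene, whose carbons C5 and C3 share one side-on hold. The neural network potential OrbMol v2 yielded both energies and geometries.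

Now we ask which atoms move. As drawn, C1-C3 forms, Pd4-C3 breaks, C5-C3 drops from a double to a single bond and Pd4-C1 loosens. C5 and C3 stay bonded to each other throughout, and in the end drawing C3 sits as a methylene between C5 and C1, while C5 holds Pd4 alone.

The drawing leaves us with some open questions. Which atoms lie opposite each other on Pd4, and does the end form rearrange? On Pd4, C1 lies opposite Br2 at the start and C5 opposite P6 at the end; rearranged forms were not examined. Does the alkene have to turn before C1 can reach C3? At the start the alkene already lies near the plane of the other ligands, and the cost of turning it from an upright form is not counted. What becomes of C1 on Pd4 once C3 has taken it? At the end C1 still fills a site on Pd4, and the drawing gives this looser hold as an arrow.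

With those settled, we go through the shape at each point, beginning with the new link. Before the step C1-C3 is 2.72 Å, at the transition state 2.00 Å, after the step 1.53 Å. Next we watch the aryl carbon's other partner. Pd4-C1 moves from 2.02 Å before the step to 2.13 Å in the transition structure. Then we follow the alkene's methylene end. Pd4-C3 moves from 2.43 Å before the step to 2.31 Å at the saddle point and to 2.68 Å after the step. The ester-bearing carbon comes after it. At the transition state Pd4-C5 is 2.13 Å, after the step 2.03 Å. C5-C3 passes from 1.35 Å through 1.42 Å at the saddle to 1.52 Å. The remaining ligands finish the list. Pd4-Br2 is 2.55 Å before the step, 2.49 Å at the saddle point and 2.43 Å after the step. At the transition state Pd4-P6 reads 2.42 Å; it is 2.36 Å before the step and 2.46 Å after the step.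

OrbMol v2 aims to copy ωB97M-V/def2-TZVPD, and a small network taught at that level on like steps corrected its electronic energies. Now we turn to the energies. Barriers count from the first minimum, in gas-phase electronic energy, unless said otherwise. We read off an 8.9 kcal/mol barrier in electronic energy. One starting conformer stands behind the barrier. Counted from the start, the final form is 11.0 kcal/mol lower in electronic energy. We also write down 19.9 kcal/mol in electronic energy for the reverse step. The correction enters the electronic energy only, and the thermal terms are the potential's own. Our last line on the board carries 9.0 kcal/mol as the free energy of activation at 298 K and one atmosphere (low modes after Grimme). In free energy at 298 K, end minus start is -11.1 kcal/mol.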